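`O=[C:1]([N:8]=[N+:7]=[N-:9])[C:4]1(c2ccccc2F)CC1>>[N:9]#[N:7].O=[C:1]=[N:8][C:4]1(c2ccccc2F)CC1`

`COC[C:4]1([C:1](=O)[N:8]=[N+:7]=[N-:9])CC1>>COC[C:4]1([N:8]=[C:1]=O)CC1.[N:7]#[N:9]`

One class holds both reactions shown: taken from left to right as drawn, either one is a Curtius rearrangement.

One group separates the 2-fluorophenyl member from the methoxymethyl member: the substituent on C4. In the 2-fluorophenyl member this group is a benzene ring, joined to C4 through one ring carbon, with fluorine on the neighbouring ring carbon. In the methoxymethyl member it is a methylene carbon joined to C4, and that carbon bears a methoxy oxygen. For both members, the left-hand side holds one molecule, an acyl azide: C4 belongs to a three-membered ring and carries the carbonyl carbon C1, and C1 carries the chain N8, N7, N9. The right-hand side holds two molecules: dinitrogen, built from N7 and N9, and an isocyanate, in which N8 stands on C4 and C1 stands between N8 and the oxygen. The right-hand side has one new bond, C4-N8. Two bonds of the left-hand side are gone: C4-C1 and N8-N7. C1-N8, drawn single on the left, is double on the right; N7-N9, drawn double on the left, is triple on the right. The changed group stands directly on C4, an atom whose bonds change, on each side of each reaction: next to C1 on the left, next to N8 on the right.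

Two reaction energies within 1.0 kcal/mol of each other are too close to call; otherwise the more negative one is named as the lower; the four reaction energies are electronic energies, computed at B3LYP-D3(BJ)/def2-SVP; in the solvent model no structure is relaxed again: reactants and products stand as optimised in the gas phase; both reaction energies are defined alike: the difference between the separate, relaxed molecules of the two sides, with the left-hand side subtracted.

In the gas phase the 2-fluorophenyl member shows a reaction energy of -40.4 kcal/mol, the methoxymethyl member one of -41.7 kcal/mol; the two differ by 1.3 kcal/mol, with the methoxymethyl member the lower.

Taken in a conductor-like polarizable continuum model of toluene, the reaction energy is -39.9 kcal/mol in the 2-fluorophenyl member's case and -42.1 kcal/mol in the methoxymethyl member's: a difference of 2.2 kcal/mol, and the methoxymethyl member lies lower.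

The difference, the methoxymethyl member's reaction energy less the 2-fluorophenyl member's, is what a formal exchange would cost or give: the methoxymethyl member's reaction forwards together with the 2-fluorophenyl member's backwards.

On going from the gas phase to the conductor-like model of toluene the reaction energy of the 2-fluorophenyl member shifts by +0.5 kcal/mol, the one of the methoxymethyl member by -0.4 kcal/mol; the difference was -1.3 kcal/mol and becomes -2.2 kcal/mol: a change of 0.9 kcal/mol.

In this class, where 297 pairs of 203 reactions are counted, the median sizes are 0.3 kcal/mol for the shift of a reaction energy and 0.2 kcal/mol for the change of a difference; in eight pairs out of ten the change stays at 0.5 kcal/mol or less; 148 pairs can be ranked in the gas phase, and in the conductor-like model of toluene the ranking is unchanged in 139, reversed in none and lost, as too close, in 9; this pair is part of that count.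

If the pair is a new one of this class, estimate the difference in the conductor-like model of toluene by the one in the gas phase; eight times out of ten the two lie within 0.5 kcal/mol; of the 148 ranked pairs the ranking survives in 139; the 0.2 kcal/mol of a difference compares with 0.3 kcal/mol for a reaction energy on its own: larger, though not double; the accuracy of the continuum model is not what these counts test.

This pair's own difference changes by 0.9 kcal/mol between the two settings, outside the rule's 0.5 kcal/mol; and the methoxymethyl member keeps the lower reaction energy from the gas phase to the conductor-like model of toluene.

How often such an estimate holds was counted on some computed cases of the class; for further cases it may hold less often.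

With the geometries unchanged, a better level, ωB97M-V/def2-TZVP, gives gas-phase reaction energies of -49.5 kcal/mol for the 2-fluorophenyl member and -51.2 kcal/mol for the methoxymethyl member.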